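`CC(=O)/[CH:4]=[C:8](/[C:7](C)=O)[NH2:6]`

C7-C4 has to be made and C8-C7 has to be broken in `CC(=O)/[CH:4]=[C:8](/[C:7](C)=O)[NH2:6]>>CC(=O)[CH:4]([C:7](C)=O)[C-:8]=[NH2+:6]`. In this step a carbon-carbon bond forms, a carbon-carbon bond breaks, a carbon-nitrogen single bond becomes a double bond and a carbon-carbon double bond becomes a single bond; the steps of its class, steps that start from one molecule, taken from a public data set and computed anew, all share this pattern of bonds between the same elements. Membership goes by the changing bonds and by which of them share an atom, not by what else the molecule bears; the largest member has 10 non-hydrogen atoms.

The reactant, `CC(=O)/[CH:4]=[C:8](\[NH2:6])[C:7](C)=O`, is an open chain of six carbons with a methyl group at each end. Two ketone carbonyls stand in this chain, and the double bond C8-C4 lies between them. C4 carries one hydrogen and an acetyl group. C8 carries the amino group, N6 with its two hydrogens, and also C7, the carbonyl carbon of the second acetyl group. Both reacting carbons of the double bond are therefore direct neighbours of a carbonyl carbon.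

The formula stays the same from one side of the arrow to the other: this is a rearrangement of one molecule, with nothing added or lost. C4 and C8 are the two ends of the double bond, so the acetyl group of C7 starts on one end of it and ends on the other. C8-C4 drops to a single bond, and C8-N6 rises to a double bond. The product, `CC(=O)[CH:4]([C-:8]=[NH2+:6])[C:7](C)=O`, is a branched molecule: C4 now holds both acetyl groups beside its hydrogen and C8. C8 has two neighbours, C4 and N6, and is drawn with a formal negative charge, while N6 is drawn with a formal positive charge.

In this class one molecule passes through the saddle point; level, geometries and harmonic frequencies: B3LYP-D3(BJ)/def2-SVP; an ideal gas, 298.15 K, 1 atm; barriers count from the minimum at the reactant end of the path. The Gibbs free energy of activation is the electronic barrier plus the changes in zero-point energy and thermal enthalpy, plus the entropy term, which is minus the temperature times the change in entropy. In electronic energy the barrier is 64.4 kcal/mol, in free energy 64.0 kcal/mol: this step's correction comes to -0.4 kcal/mol. 110 of this class's steps give a median correction of -1.6 kcal/mol; their middle four fifths span -2.5 kcal/mol to -0.8 kcal/mol; the step told here lies over that range. An estimate for a further step of the class: its electronic barrier with 1.6 kcal/mol taken off, give or take 0.9 kcal/mol; at least four counted steps in five bear that out. The rule's answer for this step is 62.8 kcal/mol, the calculated barrier 64.0 kcal/mol; they part by 1.2 kcal/mol: outside the margin.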